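`CC[C:9]#[N+:2][O-:7].O=C1C=C(F)C(=O)[CH:5]=[CH:1]1`

Two bonds have to be made: C9-C5 forms between the nitrile carbon and a ring carbon of the quinone, and O7-C1 forms between the oxide oxygen and the ring carbon next to it. Nothing breaks outright as drawn. C9-N2 drops from a triple to a double bond, and C5-C1 drops to a single bond.

Now the partners. `CC[C:9]#[N+:2][O-:7]` is propanenitrile oxide. Going along the chain: an ethyl group on C9, C9 joined to N2, and O7 on N2. N2 carries the formal plus charge and O7 the formal minus charge. `O=C1C=C(F)C(=O)[CH:5]=[CH:1]1` is a para-benzoquinone with one fluorine on it: a six-membered carbon ring with two carbonyl groups across from each other and two ring double bonds. C1 and C5 are the two carbons of the double bond without fluorine. Each carries one hydrogen and has a carbonyl carbon as its ring neighbour.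

Note to self on the ring order, starting at C5: its carbonyl carbon, the carbon bearing fluorine, the ring carbon bearing hydrogen, the carbonyl carbon attached to C1, then C1. So the fluorine-bearing carbon is one atom removed from C5 and two atoms removed from C1. Fluorine sits on neither reacting carbon.

The product is `CC[C:9]1=[N:2][O:7][C@@H:1]2C(=O)C=C(F)C(=O)[C@H:5]12`, a bicycle. Its new five-membered ring runs C9, N2, O7, C1, C5, and it shares the C1 and C5 edge with the old six-membered ring. The ethyl group stays on C9. The formal charges are gone. C1 and C5 each keep their hydrogen and are drawn as stereocentres, with O7 on C1 and C9 on C5. The six-membered ring keeps both carbonyl groups and the double bond that carries fluorine, and the carbonyl group beside C5 is still the one next to the fluorine-bearing carbon.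

A card of this reaction's class is counted over 54 reactions that we have computed ourselves, each with a path that joins its two ends; each is, as drawn, a 1,3-dipolar cycloaddition of a nitrile oxide to an alkene; all of them pair a nitrile oxide with a doubly activated cyclic alkene. The level is ωB97M-V/def2-TZVP//B3LYP-D3(BJ)/def2-SVP in the gas phase, the energies are electronic, and a barrier counts from the separated molecules. Eight of ten barriers of the card lie between 5.1 kcal/mol and 12.6 kcal/mol; the median is 7.4 kcal/mol. How far such an estimate carries, the members show: left out in turn and given the median of the others, they are missed by 2.3 kcal/mol on the mean; for 56% of them the estimate lies within two kcal/mol. For this reaction the estimate, the median of the other members, is 7.5 kcal/mol. Computed for this reaction itself, the barrier is 6.8 kcal/mol. Against the card's middle eight tenths this barrier lies inside the span. The estimate missed by 0.7 kcal/mol, too high; that is smaller than the card's mean error of 2.3 kcal/mol. At the saddle point, C9-C5: between 2.11 Å and 2.24 Å in eight of ten of the card's reactions, 2.17 Å by the card's estimate, 2.15 Å in the calculation; O7-C1: between 2.20 Å and 2.38 Å in eight of ten of the card's reactions, 2.29 Å by the card's estimate, 2.18 Å in the calculation. By how far its bonds have changed, this is an early transition state.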